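`FC(F)(F)[C:8]#[N+:7][O-:9].O=C1C=CC(=O)[CH:1]=[C:6]1Cl>>O=C1C=CC(=O)[C@@H:1]2[O:9][N:7]=[C:8](C(F)(F)F)[C@:6]12Cl`

`FC(F)(F)[C:8]#[N+:7][O-:9].O=C1C=CC(=O)[CH:1]=[C:6]1Br>>O=C1C=CC(=O)[C@H:1]2[O:9][N:7]=[C:8](C(F)(F)F)[C@@:6]12Br`

The pair shown is made of two reactions of a single class: from left to right as drawn, a 1,3-dipolar cycloaddition of a nitrile oxide to an alkene each time.

Both reactions share one left-hand partner, the nitrile oxide with a trifluoromethyl group on C8 and the chain C8, N7, O9, in which N7 bears a positive and O9 a negative formal charge. The second left-hand partner of each reaction is a six-membered ring with two carbonyl groups and two carbon-carbon double bonds; one of these is C6-C1, with a hydrogen on C1. The right-hand side of each reaction is a single molecule, in which the six-membered ring is fused to a new five-membered ring of C1, O9, N7, C8 and C6. Two bonds are new there: C8-C6 and O9-C1. No bond is gone entirely: C6-C1 drops to a single bond and is shared by the two rings, and C8-N7, triple on the left-hand side, is double on the right-hand side. The formal charges on N7 and O9 are gone. The one group changed is the halogen: chlorine in the chloro member, bromine in the bromo member. On the left-hand side it sits on C6, a ring carbon of the double bond C6-C1. On the right-hand side it sits on the same atom, now a saturated carbon bonded to C8, C1 and a carbonyl carbon. The halogen thus stands on an atom whose bonds change, next to C1.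

Structures are not part of the comparison: reactants and products are the gas-phase ones in both media; what is compared throughout is the electronic reaction energy at B3LYP-D3(BJ)/def2-SVP; either member's reaction energy is a difference between the separate, relaxed molecules of the two sides: right-hand side less left-hand side; reaction energies are ranked with their signs, the more negative being the lower, and not ranked at 1.0 kcal/mol or less apart.

The chloro member has a reaction energy of -33.8 kcal/mol in the gas phase, the bromo member one of -34.8 kcal/mol; the two differ by 1.0 kcal/mol: too close to call.

The reaction energies in a conductor-like polarizable continuum model of toluene are -34.5 kcal/mol (the chloro member) and -35.6 kcal/mol (the bromo member): a difference of 1.1 kcal/mol, and the bromo member lies lower.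

The difference, the bromo member's reaction energy less the chloro member's, is itself a reaction energy: that of a formal exchange, the bromo member's reaction run forwards and the chloro member's run backwards.

The step from the gas phase to the conductor-like model of toluene changes the reaction energy of the chloro member by -0.7 kcal/mol and that of the bromo member by -0.8 kcal/mol; that takes the difference from -1.0 kcal/mol to -1.1 kcal/mol: a change of 0.1 kcal/mol.

In this class, where 865 pairs of 961 reactions are counted, signs aside, the median is 0.4 kcal/mol for a reaction energy's shift and 0.3 kcal/mol for a difference's change, and 0.7 kcal/mol bounds the change in eight pairs out of ten; for the 624 pairs that can be ranked in the gas phase, the ranking in the conductor-like model of toluene is the same in 589, reversed in none and too close to call in 35; this pair was itself counted.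

For one more pair from the class, no correction is applied: the difference in the gas phase is taken over in the conductor-like model of toluene, and eight times out of ten that misses by 0.7 kcal/mol or less; the lower member stays the lower in 589 of 624 pairs that can be ranked; single reaction energies are shifted more, but less than twice as much: 0.4 kcal/mol against 0.3 kcal/mol in the median; the accuracy of the continuum model is not what these counts test.

The rule, applied to this pair, misses by 0.1 kcal/mol, within the 0.7 kcal/mol allowed; the call is too close in the gas phase; in the conductor-like model of toluene the lower reaction energy belongs to the bromo member.

How often such an estimate holds was counted on some computed cases of the class; for further cases it may hold less often.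

With the geometries unchanged, a better level, ωB97M-V/def2-TZVP, gives gas-phase reaction energies of -41.0 kcal/mol for the chloro member and -41.9 kcal/mol for the bromo member.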